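The question is how this step runs along its path, where its transition state lies and whether its two new bonds change at once or in turn: `CCC(=O)[N-:1][N+:6](C)=[CH2:7].NC(=O)[CH:9]=[CH2:5]>>CCC(=O)[N:1]1[N:6](C)[CH2:7][C@@H:9](C(N)=O)[CH2:5]1`.

On the left stands `[CH2:7]=[N+:6](C)[N-:1]C(=O)CC`. In this partner N1 bears the negative formal charge and an acyl group, whose carbonyl carbon carries an ethyl chain. N1 is bonded to N6, which bears the positive formal charge and a methyl group. N6 is double-bonded to C7, a methylene end. The other partner is `[CH2:5]=[CH:9]C(N)=O`. Here C9 bears the carbamoyl group and one hydrogen, and it is double-bonded to C5, a second methylene end.

As drawn, from left to right, this step is a 1,3-dipolar cycloaddition of an azomethine imine to an alkene.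

Reading the two sides against each other, C7-C9 is a new bond and N1-C5 is a new bond, so two bonds form. C7-N6 drops to a single bond, and C9-C5 drops to a single bond. The ring in `CCC(=O)[N:1]1[CH2:5][C@H:9](C(N)=O)[CH2:7][N:6]1C` has five members, two of them nitrogen atoms. In that ring the carbamoyl group stands on C9, between C7 and C5, while the acyl group stays on N1 and the methyl group on N6. The path followed here passes through the exo transition state, s-trans at the carbonyl group on C9.

For the numbers, energies are given in electronic energy at B3LYP-D3(BJ)/def2-SVP in the gas phase and a barrier is counted from the complex of the two partners, unless something else is named. Likewise, by bond order is meant the Wiberg bond order in the IAO basis, by charge the IAO charge.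

The atoms to watch are C7 and C9 on one side, N1 and C5 on the other. On the computed path, 25% into the stretch of the path in which the bonds change, the electronic energy at B3LYP-D3(BJ)/def2-SVP in the gas phase stands at 7.7 kcal/mol above the complex of the two partners; C7-C9 is 2.66 Å long (bond order 0.10), N1-C5 is 2.43 Å long (0.14).

Where does the transition state lie? 48% of the stretch of the path in which the bonds change lies before the transition state.

How high does the path climb? The climb comes out as a barrier of 10.4 kcal/mol at B3LYP-D3(BJ)/def2-SVP in the gas phase, in electronic energy, above the complex of the two partners. Beside it stands a barrier of 12.4 kcal/mol at ωB97M-V/def2-TZVP//B3LYP-D3(BJ)/def2-SVP in the gas phase, in electronic energy, above the complex of the two partners.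

How far have the bond changes come at that point? Judged by how far the bond changes have come at the transition state, 32% on average (under 40% early, over 60% late), the transition state is early; the per cent of the stretch says where it lies on the way, which is another measure.

Do C7-C9 and N1-C5 change together or one after the other? Along the path N1-C5 and C7-C9 change together, and N1-C5 and C7-C9 are about equally far along at the transition state. The path runs in one stage.

The bonds to read now are C7-C9 and N1-C5. In the calculation, 99% into the stretch of the path in which the bonds change, the electronic energy at B3LYP-D3(BJ)/def2-SVP in the gas phase stands at 27.0 kcal/mol below the complex of the two partners; C7-C9 is 1.59 Å long (bond order 0.93), N1-C5 is 1.55 Å long (0.93).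

The path goes on beyond the point at 99% of that stretch: the energy there is still 13.1 kcal/mol above the minimum at the product end of the path. The step comes with a reaction energy of -40.1 kcal/mol at B3LYP-D3(BJ)/def2-SVP in the gas phase, in electronic energy, between the minima at the two ends of the path.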